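`[C@H]1(N(C(=O)[N:4]2[CH2:2][CH2:3][CH:7]([CH2:6][CH2:1]2)[c:5]2ccccc2)c2c3ccccc3ccn2)CNCCC1`

A phenyl ring, bonded through its carbon C5, sits on C7, and a carbonyl group sits on N4; these are the immediate neighbours of the moving ring in this molecule: `[C@H]1(N(C(=O)[N:4]2[CH2:2][CH2:3][CH:7]([CH2:6][CH2:1]2)[c:5]2ccccc2)c2c3ccccc3ccn2)CNCCC1`. The carbonyl carbon also carries a second nitrogen with no hydrogen on it. That nitrogen holds an isoquinoline, attached through the carbon beside the isoquinoline ring nitrogen, and another piperidine ring, attached through a ring carbon at a drawn stereocentre and bearing a free amine group.

The source of the energies and structures is the neural network potential OrbMol v2.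

The ring in question runs C2-C3-C7-C6-C1-N4, and a bond from N4 back to C2 closes it. C1 and C2 flank N4, C3 and C6 flank C7, and all four are methylene groups. N4 and C7 stand opposite each other, and each carries the only substituent on the ring.

What happens here is a piperidine ring leaving its chair.

The drawing leaves several matters open. Where does the phenyl ring stand in the chair? Which shape does the ring reach? By how much does its pucker change along the way? Does N4 stay pyramidal, or does it open toward a plane? Does the phenyl ring keep its orientation on C7? What does the passage cost, and does the end lie above the start? Does free energy alter the account given by electronic energy?

Shape comes first. In the chair, C5 on C7 is equatorial. The ring begins as a chair and finishes as a twist-boat. The total pucker of the ring moves from 0.56 Å through 0.56 Å in the transition state to 0.76 Å. At the transition state the angle sum at N4 comes to 356°; it is about 350° in the chair and about 355° in the twist-boat. A turn about C7-C5 comes with the motion. Throughout this motion, the carbonyl group stays bonded to N4 and the phenyl ring stays bonded to C7.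

Energy comes next.

Barriers start from the starting form, in gas-phase electronic energy, unless noted.

The passage requires a 9.9 kcal/mol barrier in electronic energy.

One initial conformer stands behind the barrier.

The end lies 1.4 kcal/mol above the start in electronic energy. The twist-boat then faces a return barrier of 8.5 kcal/mol in electronic energy.

The potential imitates ωB97M-V in def2-TZVPD.

The thermal treatment gives 10.2 kcal/mol as the free energy of activation at 298 K (Grimme's treatment of low modes). In free energy at 298 K the end lies at 2.5 kcal/mol against the start.

The inverted chair lies beyond this step and was left out.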